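Look at the reactant with me, `N[C:1](O)([CH:9]=O)[CH3:2]`, with only the drawn structures to go on. The first thing the forecaster thought was that the hydrogen goes to the carbonyl carbon and not to the carbonyl oxygen. You can read the rest off the drawing yourself. C1 carries an amino group, a hydroxy group, the methyl carbon C2 and the aldehyde carbon C9. H2 sits on C2 and ends on C9. The whole change is `N[C:1](O)([CH:9]=O)[CH3:2]>>N[C:1](O)=[CH2:2].O=[CH2:9]`, and the two things that come out are `[CH2:2]=[C:1](N)O` and `[CH2:9]=O`. Which atoms take part? C1, C2, H2 and C9, a ring of four atoms at the transition state.

From that small ring the forecaster reasoned toward the barrier. It reasoned that a hydrogen shift across four centres, coupled to the cleavage of a carbon-carbon bond, would be poorly set up in its orbitals and would cost a great deal. The lone pairs of nitrogen and oxygen on C1 were expected to help as C1 becomes alkene-like, and the aldehyde carbon was expected to be a reasonable taker of the hydrogen. The forecaster judged that these aids would only trim the cost.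

What about the geometry? The forecaster argued that the carbon-carbon bond should be well broken before C9 could take up the hydrogen in so tight an arrangement. It therefore expected a strongly stretched C1-C9 and a clearly lengthened C2-H2. The reorganisation as a whole should look balanced between the two ends of the path, and the position guessed was central.

Now to the optimised structures, and we begin with the lengths. Take the bond to the hydrogen that leaves the methyl group. The calculation starts with C2-H2 at 1.10 Å at the reactant end of the path and arrives at C2-H2 at 1.58 Å at the transition state. The forecast of 1.40 Å for C2-H2 came out 0.18 Å too short. On the other side of the hydrogen, the saddle point has C9-H2 at 1.24 Å, and the finished formaldehyde has C9-H2 at 1.12 Å at the product end of the path.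

And the carbon-carbon bond that has to go? In the computed path you find C1-C9 at 1.53 Å at the reactant end of the path and then C1-C9 at 1.73 Å at the transition state. For this distance, the forecast of 2.15 Å for C1-C9 came out 0.42 Å too long.

Lengths tell you where the atoms are; how far has each bond come? A word on the measure: bond orders are Wiberg bond orders in the IAO basis and charges are IAO charges, at B3LYP-D3(BJ)/def2-SVP. By that measure C2-H2 has made 73% of its change in bond order at the transition state, and C9-H2 has made 65% of its change in bond order. For the third bond, C1-C9 has made 33% of its change in bond order. You can set two of them side by side, because the bond order of C2-H2 at the transition state, 0.26, is smaller than that of C1-C9, 0.62. On the sequence, along the path C2-H2 changes before C1-C9, and along the path C1-C9 lags behind C9-H2. The forecaster's guess that the carbon-carbon bond would be well broken before C9 took up the hydrogen does not hold. The bond between C1 and C2 appears as C1-C2 with a bond order of 1.11 at the transition state. As a whole, the path has a single stage, with a synchronicity of 0.79 at the transition state.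

Where on the way from reactant to products does the saddle point stand? Here the average counts: the three forming and breaking bonds have made 57% of their change in bond order on average at the transition state. As to the position, the blind forecast that the transition state would be central holds: this is a central transition state.

That leaves the energies, and you need the convention once: barriers are counted from the minimum at the reactant end of the path; unless something else is named they are given in electronic energy, in the gas phase, at ωB97M-V/def2-TZVP//B3LYP-D3(BJ)/def2-SVP. Between the ends the calculation finds a 22.7 kcal/mol reaction energy in electronic energy between the minima at the two ends of the path at ωB97M-V/def2-TZVP//B3LYP-D3(BJ)/def2-SVP in the gas phase. How high is the climb through the ring of four atoms? The computed answer is a barrier of 75.7 kcal/mol in electronic energy above the minimum at the reactant end of the path at ωB97M-V/def2-TZVP//B3LYP-D3(BJ)/def2-SVP in the gas phase. The blind forecast of 62.0 kcal/mol for the barrier in electronic energy above the minimum at the reactant end of the path at ωB97M-V/def2-TZVP//B3LYP-D3(BJ)/def2-SVP in the gas phase came out 13.7 kcal/mol too low.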